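Three bonds between labelled atoms change in `CO[C:7](C(=[OH+])[C:9](C)=[CH2:3])=[CH2:6]>>CO[C:7]1=C(O)[C+:9](C)[CH2:3][CH2:6]1`: C3-C6, C3-C9 and C7-C6; the central carbon's bonds to C7 and to oxygen change too. As drawn, from left to right, this step is a Nazarov cyclisation.

The reactant is an open-chain cation with a backbone of five carbons: C6, C7, the central carbon, C9 and C3. The central carbon is drawn with a double bond to an oxygen that bears one hydrogen, and the formal positive charge stands on that oxygen. On either side of the central carbon lies a carbon with a double bond to a terminal methylene: C7 is joined in this way to C6, and C9 to C3. C7 also bears a methoxy group, and C9 bears a methyl group. C3 and C6 are the two methylene ends of the chain, each with two hydrogens, and three carbons lie between them in the reactant. The step joins these two ends: C3-C6 forms as the new bond, C3-C9 drops to a single bond, and C7-C6 drops to a single bond. Both sides of the reaction have the same atoms and the same overall charge, so the step is an isomerisation of a cation, and the methoxy and methyl groups remain intact in it. The product holds a five-membered carbocycle, made up of C3, C6, C7, C9 and the former central carbon. C3 and C6 are ring methylene groups in it. A new double bond joins C7, with its methoxy group, to the former central carbon, which now bears a hydroxyl group. C9 bears its methyl group and the formal positive charge.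

Both barriers count from the reactant at its lowest located minimum, at B3LYP-D3(BJ)/def2-SVP in the gas phase, with geometries and harmonic frequencies of that level; in this class one molecule passes through the saddle point. Added here is the change in zero-point energy, the energy that a molecule's vibrations keep even at absolute zero. A correction of -0.7 kcal/mol leads from 12.9 kcal/mol in electronic energy to 12.2 kcal/mol with zero-point energy. Four in five of 133 counted reactions of the class show a correction from -1.0 kcal/mol to -0.5 kcal/mol, median -0.8 kcal/mol. A margin of 0.3 kcal/mol around the electronic barrier less 0.8 kcal/mol took in at least four in five of these reactions: keep it for a further reaction. Here: 12.9 kcal/mol less 0.8 kcal/mol leaves 12.1 kcal/mol, against 12.2 kcal/mol computed: 0.1 kcal/mol apart, inside the margin.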